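What does the drawing settle before anything is computed? The alkyne `COC(=O)OC(C)(C)[C:3]#[CH:4]` has two unlike ends. C3 carries a carbon that holds two methyl groups and the oxygen of the methyl carbonate group, while C4 carries one hydrogen. The partner `C[S:2][OH:8]` is small: S2 holds a methyl group and O8, and O8 holds H8.

Something has to be established about the fork itself. S2 can go to either alkyne carbon, and H8 then goes to the other one. The sulfur at more substituted carbon path is drawn as `COC(=O)OC(C)(C)[C:3]#[CH:4].C[S:2][OH:8]>>COC(=O)OC(C)(C)[C:3](=[CH2:4])[S@@:2](C)=[O:8]`. There, C3-S2 forms, C4-H8 forms and O8-H8 breaks. The sulfur at less substituted carbon path is drawn as `COC(=O)OC(C)(C)[C:3]#[CH:4].C[S:2][OH:8]>>COC(=O)OC(C)(C)/[CH:3]=[CH:4]/[S@:2](C)=[O:8]`. There, C4-S2 forms, C3-H8 forms and O8-H8 breaks. Each path forms two bonds and breaks one, and the triple bond between C3 and C4 drops to a double bond on both. O8 stays on sulfur in both products, as a doubly bonded oxygen. The two products are different molecules: `C=C([S@@](C)=O)C(C)(C)OC(=O)OC` has sulfur on the carbon next to the carbonate-bearing centre, and `COC(=O)OC(C)(C)/C=C/[S@](C)=O` has it on the far alkene carbon.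

Three things remain open. How far has each new bond come at each transition state? How high is each barrier? Which path has the smaller barrier, and by how much?

The first question needs a measure, and here by bond order is meant the Wiberg bond order in the IAO basis, at B3LYP-D3(BJ)/def2-SVP. On the sulfur at more substituted carbon path, what has the sulfur bond done at the saddle point? C3-S2 has covered 47% of the way to its product bond order at the transition state of the sulfur at more substituted carbon path. And the new bond to hydrogen? C4-H8 has covered 30% of the way to its product bond order. The same two questions go to the rival path. C4-S2 has covered 50% of the way to its product bond order at the transition state of the sulfur at less substituted carbon path, and C3-H8 has covered 34% of the way to its product bond order.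

Heights mean nothing to a sceptic until the convention is plain: energies are given in electronic energy at ωB97M-V/def2-TZVP//B3LYP-D3(BJ)/def2-SVP in the gas phase, unless something else is named, and a barrier is counted from the separated molecules. With that zero shared by both paths, the two barriers can be set side by side. Going from the sulfur at more substituted carbon path to the sulfur at less substituted carbon path raises the barrier in electronic energy above the separated molecules at ωB97M-V/def2-TZVP//B3LYP-D3(BJ)/def2-SVP in the gas phase by 1.4 kcal/mol, from 8.8 kcal/mol to 10.2 kcal/mol. On that gap, the sulfur at more substituted carbon path is favoured over the sulfur at less substituted carbon path, of the paths computed.

Does the end of each path line up with its barrier, or is that a separate matter? Now the reaction energies: the reaction energy in electronic energy between the separate, relaxed molecules of the two sides at ωB97M-V/def2-TZVP//B3LYP-D3(BJ)/def2-SVP in the gas phase on the sulfur at more substituted carbon path, -32.6 kcal/mol, is higher than that on the sulfur at less substituted carbon path, -34.3 kcal/mol.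

What, then, can be said about the two transition states themselves? Where do they stand along their paths? The transition state is early in both paths. Do the paths part in overall progress? The two paths are about the same in the mean share of their change in bond order that the three forming and breaking bonds have made, the share of its change in bond order that O8-H8 has made and the synchronicity, all at the transition state.

That leaves the internal order of the three bonds, which has to be checked path by path. For the path with S2 on C3, at the transition state of the sulfur at more substituted carbon path, C4-H8 is less advanced than C3-S2. The breaking bond needs placing too: at the transition state of the sulfur at more substituted carbon path, C3-S2 is further along than O8-H8, and O8-H8 and C4-H8 are about equally far along at the transition state of the sulfur at more substituted carbon path. For the path with S2 on C4, C4-S2 is further along than C3-H8 at the transition state of the sulfur at less substituted carbon path. Its breaking bond has this place: at the transition state of the sulfur at less substituted carbon path, O8-H8 and C3-H8 are about equally far along.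

One last check remains: what do the barriers look like at the level that supplied the geometries? The barrier in electronic energy above the separated molecules at B3LYP-D3(BJ)/def2-SVP in the gas phase on the sulfur at more substituted carbon path, 1.8 kcal/mol, is lower than that on the sulfur at less substituted carbon path, 3.8 kcal/mol.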